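`CC[N+:7]([B-:4](F)(F)[CH2:2][CH:8]=[CH2:3])=[C:9](C)C`

C3-C9 forms and C2-B4 breaks in the step `CC[N+:7]([B-:4](F)(F)[CH2:2][CH:8]=[CH2:3])=[C:9](C)C>>CC[N:7]([B:4](F)F)[C:9](C)(C)[CH2:3][CH:8]=[CH2:2]`. The step drawn here, read from left to right, is a transfer of the allyl group from boron to the imine carbon within the adduct of an allylborane with an imine, over a ring of six, giving an aminoborane. What do the drawn structures demand besides those two bonds? On the left, B4 carries two fluorines, a formal negative charge and the allyl chain through C2, and N7 carries an ethyl group, a formal positive charge and a double bond to C9, which bears two methyl groups. On the right, both formal charges are gone, and C9 holds the chain through C3. Along that chain C8-C2 rises to a double bond and C3-C8 drops to a single bond; N7-C9 drops to a single bond as well. At the saddle point the reacting atoms form a ring of six atoms, in the boat shape.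

Any barrier here is a barrier at some level, so two things have to be known before a number is taken at face value. At which level was the geometry found? And how far does the barrier depend on the level at which it is evaluated? The saddle point and the minima on both sides were optimised at B3LYP-D3(BJ)/def2-SVP, and each other level here is a single point on those geometries. What follows is electronic energy at B3LYP-D3(BJ)/def2-SVP in the gas phase, with each barrier counted from the reactant at its lowest located minimum, wherever nothing else is named.

What does B3LYP/6-31G(d) do to the barrier? Going from B3LYP-D3(BJ)/def2-SVP to B3LYP/6-31G(d)//B3LYP-D3(BJ)/def2-SVP, in electronic energy in the gas phase, raises the barrier, counted from the reactant at its lowest located minimum, by 2.9 kcal/mol. The same basis set with the dispersion term is B3LYP-D3(BJ)/6-31G(d), and it has to be asked about separately. Going from B3LYP-D3(BJ)/def2-SVP to B3LYP-D3(BJ)/6-31G(d)//B3LYP-D3(BJ)/def2-SVP, in electronic energy in the gas phase, moves the barrier, counted from the reactant at its lowest located minimum, by 0.3 kcal/mol: the two values count as about the same. Now another functional: what happens at PBE0-D3(BJ)/def2-SVP? Going from B3LYP-D3(BJ)/def2-SVP to PBE0-D3(BJ)/def2-SVP//B3LYP-D3(BJ)/def2-SVP, in electronic energy in the gas phase, moves the barrier, counted from the reactant at its lowest located minimum, by 0.4 kcal/mol: the two values count as about the same. That functional also comes with another basis set, as PBE0-D3(BJ)/def2-TZVP. Going from B3LYP-D3(BJ)/def2-SVP to PBE0-D3(BJ)/def2-TZVP//B3LYP-D3(BJ)/def2-SVP, in electronic energy in the gas phase, moves the barrier, counted from the reactant at its lowest located minimum, by 0.6 kcal/mol: the two values count as about the same. One level remains, ωB97X-D/6-311+G(d,p). Going from B3LYP-D3(BJ)/def2-SVP to ωB97X-D/6-311+G(d,p)//B3LYP-D3(BJ)/def2-SVP, in electronic energy in the gas phase, raises the barrier, counted from the reactant at its lowest located minimum, by 6.0 kcal/mol.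

A shift names a difference and leaves the height open, so what are the barriers themselves? The barrier in electronic energy above the reactant at its lowest located minimum in the gas phase, always with the saddle point and the minima on both sides as optimised at B3LYP-D3(BJ)/def2-SVP, comes to 20.7 kcal/mol at B3LYP-D3(BJ)/def2-SVP, 23.6 kcal/mol at B3LYP/6-31G(d), 20.4 kcal/mol at B3LYP-D3(BJ)/6-31G(d), 20.3 kcal/mol at PBE0-D3(BJ)/def2-SVP, 21.3 kcal/mol at PBE0-D3(BJ)/def2-TZVP and 26.7 kcal/mol at ωB97X-D/6-311+G(d,p).

And what does each level say of the energy between reactant and product?

The starting value for the step is a reaction energy of -12.7 kcal/mol at B3LYP-D3(BJ)/def2-SVP in the gas phase, in electronic energy, between the reactant and the product, each at its lowest located minimum. Next comes a reaction energy of -12.0 kcal/mol at B3LYP/6-31G(d)//B3LYP-D3(BJ)/def2-SVP in the gas phase, in electronic energy, between the reactant and the product, each at its lowest located minimum. Beside it stands a reaction energy of -13.2 kcal/mol at B3LYP-D3(BJ)/6-31G(d)//B3LYP-D3(BJ)/def2-SVP in the gas phase, in electronic energy, between the reactant and the product, each at its lowest located minimum. The other functional brings a reaction energy of -13.6 kcal/mol at PBE0-D3(BJ)/def2-SVP//B3LYP-D3(BJ)/def2-SVP in the gas phase, in electronic energy, between the reactant and the product, each at its lowest located minimum. With its second basis set the step has a reaction energy of -13.0 kcal/mol at PBE0-D3(BJ)/def2-TZVP//B3LYP-D3(BJ)/def2-SVP in the gas phase, in electronic energy, between the reactant and the product, each at its lowest located minimum. Finally, the calculation arrives at a reaction energy of -12.8 kcal/mol at ωB97X-D/6-311+G(d,p)//B3LYP-D3(BJ)/def2-SVP in the gas phase, in electronic energy, between the reactant and the product, each at its lowest located minimum.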